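In `C=[C:1](C)[CH2:2][NH:4][C:9](C)=O>>[NH:4]=[CH2:2].C=[C:1](C)[C:9](C)=O`, the carbonyl carbon C9 carries an oxygen and a methyl group, N4 carries one hydrogen, C2 is a methylene group between N4 and C1, and the alkene carbon C1 bears a methyl group and a terminal methylene group. A class here gathers steps in which the same bonds change; in this step a carbon-carbon bond forms, a carbon-carbon bond breaks, a carbon-nitrogen bond breaks and a carbon-nitrogen single bond becomes a double bond; its fellow members are steps that start from one molecule, from two public data sets, recomputed here. The sorting looks at the changing bonds and at which of them share an atom, at nothing beyond in the molecule; the members hold up to 10 non-hydrogen atoms. The reactant is a single open-chain molecule, a secondary amide: the acetyl group of C9 is attached to N4, and N4 also carries the branched alkenyl chain through C2. Two bonds break in this step. One is C2-C1, the link between the methylene group and the alkene carbon; the other is N4-C9, the amide bond. One new bond forms, C9-C1, between the carbonyl carbon and the alkene carbon. C2-N4 rises to a double bond. At the saddle point C1, C2, N4 and C9 form a ring of four atoms. Two molecules come out: methanimine `[CH2:2]=[NH:4]`, with C2 bearing two hydrogens and doubly bonded to N4, which bears one, and the ketone `C=[C:1](C)[C:9](C)=O`, whose carbonyl carbon C9 now bears the alkene carbon C1. Geometries from B3LYP-D3(BJ)/def2-SVP; on them electronic energies in the gas phase, barriers from the minimum at the reactant end of the path. From M06-2X/def2-TZVP to ωB97M-V/def2-TZVP this step's barrier goes from 99.3 kcal/mol to 99.7 kcal/mol: by +0.4 kcal/mol. The 162 steps of its class computed alike show -0.3 kcal/mol in the median for that change, eight of ten between -1.4 kcal/mol and +1.0 kcal/mol: this step lies inside that span. In the median the class hardly moves, by -0.3 kcal/mol: what matters is the allowance; what carries over to a next step computed alike is the barrier at M06-2X/def2-TZVP plus the class's median, with an allowance of 1.3 kcal/mol, as an estimate of the barrier at ωB97M-V/def2-TZVP: the sum lay that near in eight of ten or more of the steps counted. If nothing is added, this step's barrier at M06-2X/def2-TZVP is 0.4 kcal/mol off the one at ωB97M-V/def2-TZVP; the class's median added gives a sum of 99.0 kcal/mol, 0.7 kcal/mol away: within the allowance; for this one step adding the median widens the miss. This step is one of the 162 steps counted.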